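Let us start at the reactant end of the path, with every bond as drawn on the left: `CCC(=O)[C:4]#[N+:8][S-:5].CC/[CH:7]=[CH:6]/C=O>>CCC(=O)[C:4]1=[N:8][S:5][C@H:6](C=O)[C@H:7]1CC`. The step drawn here, read from left to right, is a 1,3-dipolar cycloaddition of a nitrile sulfide to an alkene.

Read the two partners with me. In `CCC(=O)[C:4]#[N+:8][S-:5]` you have a chain of three atoms, C4, N8 and S5. C4 is triple-bonded to N8, N8 carries the formal plus charge, and S5 at the other end of the chain carries the formal minus charge. C4 also bears a ketone carbonyl with an ethyl group on it. In `CC/[CH:7]=[CH:6]/C=O` you have a double bond between C7 and C6. C7 bears an ethyl group, and C6 bears the aldehyde group.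

Now compare the two sides of the drawing. You find two new bonds: C4-C7 forms and S5-C6 forms. On the right, C7-C6 is drawn single and C4-N8 is drawn double, and the formal charges on N8 and S5 are gone. The product, `CCC(=O)C1=NS[C@H](C=O)[C@H]1CC`, holds a five-membered ring, and it keeps the ketone carbonyl, the aldehyde group and both ethyl groups. The drawing leaves open where the barrier stands and how the two new bonds share out the path, so we turn to the calculation.

Take two conventions with you along the way. Barriers are counted from the complex of the two partners; unless something else is named they are given in electronic energy, in the gas phase, at B3LYP-D3(BJ)/def2-SVP. Also, by bond order is meant the Wiberg bond order in the IAO basis, by charge the IAO charge.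

Now put your eye on the pairs C4 with C7 and S5 with C6. 1% into the stretch of the path in which the bonds change, the electronic energy at B3LYP-D3(BJ)/def2-SVP in the gas phase stands at 6.0 kcal/mol above the complex of the two partners; C4-C7 is 2.58 Å long (bond order 0.06), S5-C6 is 3.16 Å long (0.04).

Where does the transition state lie? The transition state lies at 28% of the stretch of the path in which the bonds change. Judged by how far the bond changes have come, the transition state is early.

And how high is it? The calculation gives an 8.8 kcal/mol barrier in electronic energy above the complex of the two partners at B3LYP-D3(BJ)/def2-SVP in the gas phase. Right beside it stands the computed value of a 10.7 kcal/mol barrier in electronic energy above the complex of the two partners at ωB97M-V/def2-TZVP//B3LYP-D3(BJ)/def2-SVP in the gas phase. The path has a single stage.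

Do C4-C7 and S5-C6 change together, or one after the other? Along the path S5-C6 lags behind C4-C7. C4-C7 reaches half of its change at 40% of the stretch of the path in which the bonds change. S5-C6 reaches half of its change at 56% of that stretch.

Stay with C4-C7 and S5-C6 for one more look. 75% into the stretch of the path in which the bonds change, the electronic energy at B3LYP-D3(BJ)/def2-SVP in the gas phase stands at 13.3 kcal/mol below the complex of the two partners; C4-C7 is 1.57 Å long (bond order 0.91), S5-C6 is 2.45 Å long (0.63). At 75% of that stretch the path is not yet at its end: the energy there lies 21.7 kcal/mol above the minimum at the product end of the path. For the whole step, the calculation arrives at a reaction energy in electronic energy between the minima at the two ends of the path at B3LYP-D3(BJ)/def2-SVP in the gas phase that comes to -35.0 kcal/mol. For steps of this kind the more reliable ωB97M-V/def2-TZVP puts the reaction energy about 10 kcal/mol lower than B3LYP-D3(BJ)/def2-SVP does, which would make it about -45 kcal/mol for this step.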